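`CC(C)O[C:8]1=[C:1](C)[CH2:5][S:3](=O)(=O)[CH2:7]1`

The bonds that have to break are C7-S3 and C5-S3, and both lie in the ring of the reactant in this reaction: `CC(C)O[C:8]1=[C:1](C)[CH2:5][S:3](=O)(=O)[CH2:7]1>>CC(C)O[C:8]([C:1](C)=[CH2:5])=[CH2:7].O=[S:3]=O`. As drawn, from left to right, this step is a cheletropic loss of sulfur dioxide from a 3-sulfolene to a diene.

The reactant is a five-membered ring of four carbons and one sulfur. In ring order the atoms are S3, C5, C1, C8 and C7, and C7 closes back onto S3. S3 carries two oxygens, each by a double bond, and is held in the ring by two single bonds, one to C5 and one to C7. C5 and C7 are methylene carbons, each with two hydrogens. The one double bond of the ring joins C1 and C8. C1 bears a methyl group. C8 bears the isopropoxy group, attached through its oxygen. The two halves of the ring differ: C5 is bonded to the carbon with the methyl group, and C7 to the carbon with the isopropoxy group.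

Two bonds break, C7-S3 and C5-S3, and both of them belong to the same sulfur. S3 keeps its two oxygens and ends up as a separate molecule of sulfur dioxide. In the same step, C7-C8 rises to a double bond, C1-C5 rises to a double bond, and C8-C1 drops to a single bond. The methyl group, the isopropoxy group and the hydrogens on C5 and C7 keep their bonds as drawn. What is new in the open-chain diene is its pair of end methylene groups, C5 on C1 and C7 on C8.

Both barriers count from the reactant at its lowest located minimum, at B3LYP-D3(BJ)/def2-SVP in the gas phase, with geometries and harmonic frequencies of that level; in this class one molecule passes through the saddle point. Zero-point energy is what a molecule's vibrations keep at absolute zero; a barrier takes in its change from starting point to saddle point. A correction of -1.7 kcal/mol leads from 18.0 kcal/mol in electronic energy to 16.3 kcal/mol with zero-point energy. In the 488 reactions counted for this class the median correction is -2.0 kcal/mol, four in five from -2.2 kcal/mol to -1.7 kcal/mol. For a further reaction of the class: its electronic barrier less 2.0 kcal/mol, margin 0.3 kcal/mol: enough in at least four of five counted reactions. Here: 18.0 kcal/mol less 2.0 kcal/mol leaves 16.0 kcal/mol, against 16.3 kcal/mol computed: 0.3 kcal/mol apart, inside the margin. With the geometries unchanged, a better level, ωB97M-V/def2-TZVP, gives this step an electronic barrier of 31.7 kcal/mol.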